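Which bonds must be made and broken in `C[C:3]1(C)[CH:1]=[CH:4][CH:9]=[C:5](C(F)F)[S:6]1>>C[C:3](C)=[CH:1]/[CH:4]=[CH:9]\[C:5](C(F)F)=[S:6]`, what stands on each side of this step, and what margin belongs on a further step of its class?

The step drawn here, read from left to right, is a six-electron ring opening of a 2H-thiopyran, in which the bond from sulfur to the saturated ring carbon breaks, to an open-chain thiocarbonyl compound with a cis middle double bond.

S6-C3 breaks, and no two atoms that stand apart in the reactant become bonded in the product. The reactant is a six-membered ring of one sulfur and five carbons. S6 is joined to C3, C3 to C1, C1 to C4, C4 to C9, C9 to C5 and C5 back to S6, with double bonds drawn at C1-C4 and C9-C5. C3 carries two methyl groups, C5 carries the difluoromethyl group, and C1, C4 and C9 each carry one hydrogen. The product is an open chain running from C3 through C1, C4 and C9 to C5, with S6 bound to C5 alone. S6-C5 rises to a double bond. C3-C1 rises to a double bond. C4-C9 rises to a double bond. C1-C4 drops to a single bond, and C9-C5 drops to a single bond. C3 has four neighbours in the reactant and three in the product, and S6 has two in the reactant and one in the product.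

The energies are electronic, in the gas phase; only the level of the energy changes: the geometries are those of B3LYP-D3(BJ)/def2-SVP; a reaction energy is the difference between the reactant and the product, each at its lowest located minimum. At M06-2X/def2-TZVP this step's reaction energy is 17.6 kcal/mol; at ωB97M-V/def2-TZVP it is 19.0 kcal/mol; the shift is +1.4 kcal/mol. In this class, with 290 steps counted, the shift has its median at +1.4 kcal/mol; +0.8 kcal/mol to +1.7 kcal/mol holds eight of ten; among those counted, this step lies inside that span. As to a further step of the class, add 1.4 kcal/mol to the value at M06-2X/def2-TZVP, and the result estimates its reaction energy at ωB97M-V/def2-TZVP, give or take 0.6 kcal/mol, that span's farthest reach from its median; the margin tells how well the one level can stand in for the other in this class, not how accurate either is. On this step 17.6 kcal/mol plus 1.4 kcal/mol gives 19.0 kcal/mol, which is the value computed at ωB97M-V/def2-TZVP to the tenth.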